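Start with what you can read off the drawing: `CC(C)C[C:4](=[O:6])[CH2:2][B:8]1OCCCO1>>CC(C)C[C:4]([O:6][B:8]1OCCCO1)=[CH2:2]`. As drawn, from left to right, this step is a 1,3-shift of boron from carbon to oxygen in an alpha-boryl ketone. What sits at the reacting atoms in the reactant? C4 is a carbonyl carbon: it carries O6 through a double bond, an isobutyl group and the methylene carbon C2. C2 bears two hydrogens and is also bonded to the boron atom B8. And what surrounds the boron? It carries two oxygens, and a chain of three methylene carbons links those oxygens, which gives a six-membered ring. Notice that O6 and B8 have no bond in the reactant: C4 and C2 stand between them. Which bonds have to change? B8-C2 breaks and B8-O6 forms, which takes the boron onto the carbonyl oxygen. In the same step, C4-O6 drops to a single bond and C2-C4 rises to a double bond. What does the product bear that is new? C2 is now a terminal methylene, and O6 bridges C4 and the boron. The geometries come from B3LYP-D3(BJ)/def2-SVP; the barriers, electronic energies in the gas phase, count from the reactant at its lowest located minimum. This step's barrier is 27.5 kcal/mol at B3LYP-D3(BJ)/def2-SVP and 29.5 kcal/mol at B3LYP-D3(BJ)/def2-TZVP: it moves by +2.0 kcal/mol. The median move among 88 steps of its class computed alike is +1.4 kcal/mol; eight of ten are found in the span from +0.6 kcal/mol to +1.8 kcal/mol: this step lies over the upper end of that span. For a next step computed alike, put the B3LYP-D3(BJ)/def2-TZVP barrier at the B3LYP-D3(BJ)/def2-SVP barrier plus the class's median, allowance 0.8 kcal/mol: eight of ten or more of the steps counted came within the allowance. Left as it stands, this step's 27.5 kcal/mol at B3LYP-D3(BJ)/def2-SVP lies 2.0 kcal/mol from its barrier at B3LYP-D3(BJ)/def2-TZVP; counting the median in, the sum is 28.9 kcal/mol, the distance 0.6 kcal/mol: within the allowance; the allowance is the longer of the span's two sides from the median, so a step beyond the end nearer the median can still lie within the allowance. This step is one of the 88 steps counted.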